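Two bonds have to be made and one broken in `CO[C:7]#[CH:9].C[S:8][OH:1]>>CO[C:7](=[CH2:9])[S@@:8](C)=[O:1]`: C9-H1 and C7-S8 form, and O1-H1 breaks.

The step drawn here, read from left to right, is a syn addition of a sulfenic acid to an alkyne over five centres, giving the vinyl sulfoxide.

Which atoms does each molecule bring? The alkyne `[CH:9]#[C:7]OC` has a triple bond between C7 and C9, with a methoxy group on C7 and one hydrogen on C9. The sulfenic acid `C[S:8][OH:1]` has a methyl group on S8, and S8 is joined to O1, which bears H1.

What is new in the product `[CH2:9]=[C:7](OC)[S@@:8](C)=[O:1]`? C9 is a methylene end, bearing the former H1 and the hydrogen it already had. C7 bears the methoxy group and S8, and C9-C7 is drawn as a double bond. S8 bears the methyl group, C7 and a doubly bonded O1, and it is drawn as a stereocentre.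

Electronic energies in the gas phase, barriers from the separated molecules; both levels on geometries from B3LYP-D3(BJ)/def2-SVP.

2.8 kcal/mol at B3LYP-D3(BJ)/def2-SVP, 8.4 kcal/mol at ωB97M-V/def2-TZVP: this step's barrier moves by +5.6 kcal/mol between the two. Among the 338 steps of its class computed alike the median move is +6.1 kcal/mol; between +5.4 kcal/mol and +6.8 kcal/mol lie eight of ten: this step lies inside that span. The barrier at ωB97M-V/def2-TZVP of a next step computed alike is estimated by its barrier at B3LYP-D3(BJ)/def2-SVP with the class's median added, give or take 0.7 kcal/mol: no fewer than eight of ten counted steps lay within the allowance. By themselves this step's two barriers differ by 5.6 kcal/mol; the median puts the sum at 8.9 kcal/mol, a distance of 0.5 kcal/mol: within the allowance. This step is itself among the 338 steps counted.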